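Reading the groups off the drawing of `CNC(O)/[N:4]=[CH:1]\C>>CNC(O)/[NH+:4]=[C-:1]\C`: a methyl group and H1 sit on C1, and N4 sits on a carbon that carries a hydroxyl group and a methylamino group.

The steps of one class all share one pattern of changing bonds between the same elements; in this step a hydrogen-nitrogen bond forms and a carbon-hydrogen bond breaks; the members are steps that start from one molecule, taken from two public data sets and computed anew. For the class it counts which bonds change and which of them share an atom, nothing else in the molecule; no member has more than 9 non-hydrogen atoms.

The reactant is an open-chain imine, with a double bond between C1 and N4 and that substituted carbon as the one other neighbour of N4. The substituted carbon also bears a hydrogen of its own, and the methylamino nitrogen bears a hydrogen and a methyl group. H1 is the atom that changes place: it leaves C1 for the neighbouring N4, the C1-H1 bond breaks and N4-H1 forms in the same step. At the saddle point the reacting atoms C1, N4 and H1 form a ring of three atoms. In the product N4 bears the former H1 and a formal positive charge, while C1 now bears no hydrogen, just the methyl group and a formal negative charge. The two formal charges sit on adjacent atoms and cancel, leaving the molecule neutral as drawn.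

Gas phase, electronic energies, barriers from the minimum at the reactant end of the path; the geometries come from B3LYP-D3(BJ)/def2-SVP. This step's barrier reads 80.9 kcal/mol at B3LYP-D3(BJ)/def2-SVP and 80.3 kcal/mol at ωB97M-V/def2-TZVP, a move by -0.6 kcal/mol. That move has a median of -0.8 kcal/mol in its class (223 steps computed alike) and runs from -2.2 kcal/mol to +1.9 kcal/mol in eight of ten: this step lies inside that span. The class moves by -0.8 kcal/mol in the median, by less than its allowance; on a single step the median may help or not; the barrier at ωB97M-V/def2-TZVP of a next step computed alike is estimated by its barrier at B3LYP-D3(BJ)/def2-SVP with the class's median added, give or take 2.7 kcal/mol: in the class itself that held for eight of ten or more of the steps. Left as it stands, this step's 80.9 kcal/mol at B3LYP-D3(BJ)/def2-SVP lies 0.6 kcal/mol from its barrier at ωB97M-V/def2-TZVP; once the median is added the distance is 0.2 kcal/mol (the sum: 80.1 kcal/mol): within the allowance. This step is itself among the 223 steps counted.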